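`C=[C:7]([O:3]C)[CH:5]=[C:4](N)N`

Student: How far does the barrier of this methoxy shift move when the same saddle point is looked at with other levels of theory?

Start with the ring in which the bonds change. At the saddle point the reacting atoms O3, C7, C5 and C4 form a ring of four atoms. In the reactant `C=[C:7]([O:3]C)[CH:5]=[C:4](N)N` the methoxy oxygen O3 sits on C7, C7 is singly bonded to C5, and C5 is doubly bonded to C4, the carbon that carries the two amino groups. In the product `C=[C:7]=[CH:5][C:4](N)(N)[O:3]C` the oxygen has moved across to C4. Reading the two drawings side by side, C4-O3 forms and C7-O3 breaks. C4-C5 drops to a single bond, and C7-C5 rises to a double bond. C7 keeps its double bond to the terminal methylene carbon, so in the product it holds two double bonds in a row, while C4 ends up with four single bonds.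

The saddle point and the minima on both sides of it were optimised at B3LYP-D3(BJ)/def2-SVP; the other two levels are single points on those structures. That leaves three questions. How high is the barrier at each level? What does the dispersion term contribute? Which way does the number go at the third level?

One convention before any energy: barriers are counted from the minimum at the reactant end of the path; unless something else is named they are given in electronic energy, in the gas phase, at B3LYP-D3(BJ)/def2-SVP.

Take the geometry's own level, then the same level stripped of its dispersion term, then the third one: with the saddle point and the minima on both sides kept as optimised at B3LYP-D3(BJ)/def2-SVP, the barrier in electronic energy above the minimum at the reactant end of the path in the gas phase comes to 63.3 kcal/mol at B3LYP-D3(BJ)/def2-SVP, 64.7 kcal/mol at B3LYP/def2-SVP and 64.9 kcal/mol at ωB97M-V/def2-TZVP.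

The reaction energies deserve a paragraph of their own. For the geometry's own level the calculation finds a reaction energy in electronic energy between the minima at the two ends of the path at B3LYP-D3(BJ)/def2-SVP in the gas phase that comes to 29.7 kcal/mol. Leaving the dispersion term out yields a reaction energy in electronic energy between the minima at the two ends of the path at B3LYP/def2-SVP//B3LYP-D3(BJ)/def2-SVP in the gas phase that comes to 30.2 kcal/mol. The third level has a reaction energy in electronic energy between the minima at the two ends of the path at ωB97M-V/def2-TZVP//B3LYP-D3(BJ)/def2-SVP in the gas phase that comes to 24.5 kcal/mol.

Now the shifts of the barrier, in the same order. As for dispersion, at B3LYP-D3(BJ)/def2-SVP, in electronic energy, the D3(BJ) dispersion term lowers the barrier, counted from the minimum at the reactant end of the path, by 1.4 kcal/mol. As for the third level, set against B3LYP-D3(BJ)/def2-SVP, ωB97M-V/def2-TZVP//B3LYP-D3(BJ)/def2-SVP raises the barrier, counted from the minimum at the reactant end of the path, by 1.6 kcal/mol, both in electronic energy in the gas phase.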